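I start with two bonds in `CO[C:4]([O:6][C@@H:5](c1cccnc1)[CH:1]=[CH2:2])=[CH2:9]>>CO[C:4](=[O:6])[CH2:9][CH2:2]/[CH:1]=[CH:5]/c1cccnc1`: C9-C2 forms and O6-C5 breaks. Let me read the atoms. C9 is the methylene end on C4, which also holds the methoxy group and O6. C5 holds O6, C1 and a six-membered ring with one nitrogen. C2 is the methylene end on C1. So a chain runs C9, C4, O6, C5, C1, C2, and the two ends of that chain join. C4-O6 rises to a double bond. C5-C1 rises to a double bond. C9-C4 drops to a single bond, and C1-C2 drops to a single bond. On the right I see the ester group at C4.

As drawn, from left to right, this step is a Claisen-type [3,3]-sigmatropic rearrangement of an allyl vinyl or allyl aryl ether, sulfide or amine.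

In the calculation the reacting atoms form a ring of six atoms at the transition state, and its shape is a boat.

Now the open questions. How high is this saddle point? In which kind of energy do I quote it? From which point do I count? I commit to one convention: unless something else is named, barriers are counted from the reactant at its lowest located minimum and given in electronic energy, in the gas phase, at ωB97M-V/def2-TZVP//B3LYP-D3(BJ)/def2-SVP.

The calculation puts the saddle point at a 25.2 kcal/mol barrier at ωB97M-V/def2-TZVP//B3LYP-D3(BJ)/def2-SVP in the gas phase, in electronic energy, above the reactant at its lowest located minimum. That is my anchor. Now I walk through the kinds of energy, one at a time.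

Zero-point energy is the vibrational energy that every molecule keeps even in its lowest vibrational state. Putting it in, I get a 23.7 kcal/mol barrier at ωB97M-V/def2-TZVP//B3LYP-D3(BJ)/def2-SVP in the gas phase, in electronic energy with zero-point energy, above the reactant at its lowest located minimum. Going from electronic energy to electronic energy with zero-point energy at B3LYP-D3(BJ)/def2-SVP in the gas phase lowers the barrier, counted from the reactant at its lowest located minimum, by 1.5 kcal/mol.

Next comes enthalpy. Here I have a 23.6 kcal/mol barrier at ωB97M-V/def2-TZVP//B3LYP-D3(BJ)/def2-SVP in the gas phase, in enthalpy, above the reactant at its lowest located minimum. Going from electronic energy to enthalpy at B3LYP-D3(BJ)/def2-SVP in the gas phase lowers the barrier, counted from the reactant at its lowest located minimum, by 1.6 kcal/mol.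

Then free energy. I write down a 24.4 kcal/mol barrier at ωB97M-V/def2-TZVP//B3LYP-D3(BJ)/def2-SVP in the gas phase, in free energy (harmonic, 1 atm), above the reactant at its lowest located minimum. Going from electronic energy to free energy (harmonic, 1 atm) at B3LYP-D3(BJ)/def2-SVP in the gas phase moves the barrier, counted from the reactant at its lowest located minimum, by 0.8 kcal/mol: the two values count as about the same.

Now the treatment of low modes. I take a 24.0 kcal/mol barrier at ωB97M-V/def2-TZVP//B3LYP-D3(BJ)/def2-SVP in the gas phase, in free energy (low modes after Grimme, 1 atm), above the reactant at its lowest located minimum. Going from electronic energy to free energy (low modes after Grimme, 1 atm) at B3LYP-D3(BJ)/def2-SVP in the gas phase lowers the barrier, counted from the reactant at its lowest located minimum, by 1.2 kcal/mol.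

The standard state is my final term. For the harmonic treatment I note a 24.4 kcal/mol barrier at ωB97M-V/def2-TZVP//B3LYP-D3(BJ)/def2-SVP in the gas phase, in free energy (harmonic, 1 M), above the reactant at its lowest located minimum. For the low-mode treatment I note a 24.0 kcal/mol barrier at ωB97M-V/def2-TZVP//B3LYP-D3(BJ)/def2-SVP in the gas phase, in free energy (low modes after Grimme, 1 M), above the reactant at its lowest located minimum.

That finishes the kinds. Now the zero of the count. Is there a second starting point? The calculation has one, and I read a 22.4 kcal/mol barrier at ωB97M-V/def2-TZVP//B3LYP-D3(BJ)/def2-SVP in the gas phase, in electronic energy, above the minimum at the reactant end of the path.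

Where does the step lead? I land on a reaction energy of -40.1 kcal/mol at ωB97M-V/def2-TZVP//B3LYP-D3(BJ)/def2-SVP in the gas phase, in electronic energy, between the minima at the two ends of the path. I also have a reaction energy of -41.0 kcal/mol at B3LYP-D3(BJ)/def2-SVP in the gas phase, in electronic energy, between the minima at the two ends of the path.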